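`CC(=O)[N-:9][N+:4](C)=[CH2:6].C[C:5]#[CH:1]>>CC(=O)[N:9]1[N:4](C)[CH2:6][CH:1]=[C:5]1C`

`CC(=O)[N-:9][N+:4](C)=[CH2:6].CCO[C:5]#[CH:1]>>CCO[C:5]1=[CH:1][CH2:6][N:4](C)[N:9]1C(C)=O`

The pair shown is made of two reactions of a single class: each time, from left to right as drawn, a 1,3-dipolar cycloaddition of an azomethine imine to an alkyne.

Both reactions have one azomethine imine on the left-hand side. In it N9 bears an acetyl group and the negative formal charge, N4 bears a methyl group and the positive formal charge, and N4 is double-bonded to the methylene carbon C6. Its partner on the left-hand side is an alkyne, with a triple bond between C5 and C1, which carries a hydrogen. The right-hand side of each reaction is one neutral molecule with a five-membered ring. That ring runs through N9, N4, C6, C1 and C5. In both reactions, two bonds are new on the right-hand side: C6-C1 and N9-C5. C6-N4 drops to a single bond, and C1-C5 is a double bond there in place of the triple bond. The formal charges on N4 and N9 are gone. The one group that is changed stands on C5, an atom whose bonds change: the methyl member has a methyl group there, the ethoxy member an ethoxy group, joined through its oxygen. On the left-hand side C5 is an alkyne carbon that holds this group; on the right-hand side it is a ring carbon bonded to N9 and C1.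

Lower means further towards the negative; at 1.0 kcal/mol or less apart, two reaction energies are too close to call; right-hand side less left-hand side, taken between the separate, relaxed molecules of the two sides: that is either member's reaction energy; neither the kind of energy nor the medium changes: each number is an electronic reaction energy in the gas phase; reactants and products keep the structures optimised at B3LYP-D3(BJ)/def2-SVP, at whichever level their energy is computed.

At B3LYP-D3(BJ)/def2-SVP the methyl member shows a reaction energy of -64.1 kcal/mol, the ethoxy member one of -70.5 kcal/mol, so that the ethoxy member lies 6.4 kcal/mol lower.

The methyl member has a reaction energy of -55.5 kcal/mol at B3LYP-D3(BJ)/def2-TZVP, the ethoxy member one of -61.6 kcal/mol; the difference comes to 6.1 kcal/mol, and the lower value belongs to the ethoxy member.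

The difference, the ethoxy member's reaction energy less the methyl member's, is what a formal exchange would cost or give: the ethoxy member's reaction forwards together with the methyl member's backwards.

The methyl member's reaction energy shifts by +8.6 kcal/mol between B3LYP-D3(BJ)/def2-SVP and B3LYP-D3(BJ)/def2-TZVP; the ethoxy member's shifts by +8.9 kcal/mol; that takes the difference from -6.4 kcal/mol to -6.1 kcal/mol: a change of 0.3 kcal/mol.

The count for this class covers 263 pairs built from 257 reactions: by size, reaction energies shift by 9.1 kcal/mol in the median and differences change by 0.4 kcal/mol; eight in ten differences change by no more than 0.8 kcal/mol; for the 197 pairs that can be ranked at B3LYP-D3(BJ)/def2-SVP, the ranking at B3LYP-D3(BJ)/def2-TZVP is the same in 189, reversed in none and too close to call in 8; the pairs counted for the class include this pair.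

If a pair is a new one of this class, the difference at B3LYP-D3(BJ)/def2-SVP is kept as the estimate at B3LYP-D3(BJ)/def2-TZVP, with 0.8 kcal/mol either way covering eight cases out of ten; the ranking is kept in 189 of 197 ranked pairs; a difference changes by 0.4 kcal/mol in the median, a reaction energy on its own shifts by 9.1 kcal/mol: at least twice as much; what is measured is the change of level, not the error of either level.

In this pair the difference changes by 0.3 kcal/mol, within the rule's 0.8 kcal/mol; at B3LYP-D3(BJ)/def2-SVP as at B3LYP-D3(BJ)/def2-TZVP, the lower reaction energy belongs to the ethoxy member.

How often such an estimate holds was counted on some computed cases of the class; for further cases it may hold less often.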